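`C#[C:2][C@@H:6](O)[CH2:7][C:5](C)=O`

A: Four atoms, C2, C5, C6 and C7, make up the ring of the reacting atoms at the saddle point of this step: `C#[C:2][C@@H:6](O)[CH2:7][C:5](C)=O>>O[CH:6]=[CH2:7].C#[C:2][C:5](C)=O`.

B: What is drawn around that ring, and what changes in it?

A: C2 is the inner carbon of the triple bond, and C6 bears the hydroxyl group. C5 bears the carbonyl oxygen and a methyl group, and C7 is the methylene between C6 and C5. One molecule goes in and two come out. C5-C2 forms and C6-C2 breaks. C7-C5 breaks as well, and C6-C7 rises to a double bond. The alkyne carbon C2 is drawn on C6 on the left and on C5 on the right.

B: Where do the structures of the path come from?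

A: The saddle point and the minima on both sides were optimised at B3LYP-D3(BJ)/def2-SVP. Every other level is a single point on those geometries.

B: How high does the barrier stand at each level? How far apart do the levels lie?

A: What follows is electronic energy at B3LYP-D3(BJ)/def2-SVP in the gas phase wherever nothing else is named, with each barrier counted from the minimum at the reactant end of the path. For this step the optimised structures give a barrier in electronic energy above the minimum at the reactant end of the path at B3LYP-D3(BJ)/def2-SVP in the gas phase that comes to 75.0 kcal/mol.

B: And B3LYP/def2-SVP?

A: The step then has a barrier in electronic energy above the minimum at the reactant end of the path at B3LYP/def2-SVP//B3LYP-D3(BJ)/def2-SVP in the gas phase that comes to 75.9 kcal/mol.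

B: And ωB97M-V/def2-TZVP?

A: Here the calculation has a barrier in electronic energy above the minimum at the reactant end of the path at ωB97M-V/def2-TZVP//B3LYP-D3(BJ)/def2-SVP in the gas phase that comes to 78.9 kcal/mol.

B: Now the reaction energies, in the same order of levels.

A: The step opens with a reaction energy of 18.8 kcal/mol in electronic energy between the minima at the two ends of the path at B3LYP-D3(BJ)/def2-SVP in the gas phase. Next comes a reaction energy of 17.9 kcal/mol in electronic energy between the minima at the two ends of the path at B3LYP/def2-SVP//B3LYP-D3(BJ)/def2-SVP in the gas phase. The third entry is a reaction energy of 21.0 kcal/mol in electronic energy between the minima at the two ends of the path at ωB97M-V/def2-TZVP//B3LYP-D3(BJ)/def2-SVP in the gas phase.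

B: What are the shifts of the barrier against the level of the geometry? Take the dispersion term to begin with.

A: At B3LYP-D3(BJ)/def2-SVP, in electronic energy, the D3(BJ) dispersion term moves the barrier, counted from the minimum at the reactant end of the path, by 0.9 kcal/mol, which counts as about the same.

B: And the remaining level?

A: Going from B3LYP-D3(BJ)/def2-SVP to ωB97M-V/def2-TZVP//B3LYP-D3(BJ)/def2-SVP, in electronic energy in the gas phase, raises the barrier, counted from the minimum at the reactant end of the path, by 3.9 kcal/mol.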